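Question: which bonds have to be made and broken in `c1ccc([C:9]#[N+:6][CH2-:4])cc1.FC(F)(F)C[C:5]#[CH:2]>>FC(F)(F)C[C:5]1=[CH:2][C:9](c2ccccc2)=[N:6][CH2:4]1`, and what does the calculation give for this step?

The step drawn here, read from left to right, is a 1,3-dipolar cycloaddition of a nitrile ylide to an alkyne.

C9-C2 and C4-C5 are the two bonds that have to be made, and the drawing marks none as broken. The left side holds two molecules. One is the ylide `c1ccc([C:9]#[N+:6][CH2-:4])cc1`, a chain of C9, N6 and C4: C9 carries a phenyl group and is triply bonded to N6, which bears the formal positive charge, and C4 is a methylene end with the formal negative charge. The other is the alkyne `FC(F)(F)C[C:5]#[CH:2]`. Its triple bond runs between C2 and C5: C2 is the terminal carbon and carries one hydrogen, and C5 carries a methylene group that ends in a trifluoromethyl group. The right side holds one molecule, `FC(F)(F)C[C:5]1=[CH:2][C:9](c2ccccc2)=[N:6][CH2:4]1`, with a five-membered ring and no formal charges. C9-C2 joins the phenyl-bearing carbon to the terminal alkyne carbon, and C4-C5 joins the methylene end to the carbon with the side chain. C2-C5 is a double bond in the product, and a second double bond runs between the ring nitrogen and the phenyl-bearing carbon. C4, with its two hydrogens, stands between the ring nitrogen and C5.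

By reaction energy is meant the difference between the separate, relaxed molecules of the two sides; the comparison is of electronic energies in the gas phase; only the level of the energy changes: the geometries are those of B3LYP-D3(BJ)/def2-SVP. For this step the calculation gives a reaction energy of -88.8 kcal/mol at B3LYP/def2-SVP and of -95.6 kcal/mol at B3LYP-D3(BJ)/def2-SVP: a shift of -6.8 kcal/mol. Within the class, over 296 counted steps, the same change of level shifts the reaction energy by -7.3 kcal/mol in the median, by -9.4 kcal/mol to -5.8 kcal/mol in eight of ten; this step, one of those counted, lies inside that span. For a further step of this class, the class's rule gives its reaction energy at B3LYP-D3(BJ)/def2-SVP as the one at B3LYP/def2-SVP less 7.3 kcal/mol; the margin is 2.1 kcal/mol, that span's farthest reach from its median; the margin tells how well the one level can stand in for the other in this class, not how accurate either is. Worked on this step, -88.8 kcal/mol less 7.3 kcal/mol makes -96.1 kcal/mol; at B3LYP-D3(BJ)/def2-SVP the calculation gives -95.6 kcal/mol; the difference, 0.5 kcal/mol, is inside the margin.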